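This case opens at the reactant end of the path, where two separate molecules stand and every bond is still as drawn on the left of the reaction: `COC(=O)C[N-:1]/[N+:4](C)=[N:7]/C.Cl[C:3]#[CH:5]>>COC(=O)C[N:1]1[N:4](C)[N:7](C)[C:3](Cl)=[CH:5]1`. As drawn, from left to right, this step is a 1,3-dipolar cycloaddition of an azimine to an alkyne.

The azimine `COC(=O)C[N-:1]/[N+:4](C)=[N:7]/C` holds a chain of three nitrogen atoms, N1, N4 and N7. N1 bears the formal negative charge and the side chain with the ester group, N4 bears the formal positive charge and a methyl group, and N7 bears a second methyl group and is drawn with a double bond to N4. The alkyne `Cl[C:3]#[CH:5]` has a triple bond between C3, which bears the chlorine, and C5, which bears the hydrogen. The product `COC(=O)C[N:1]1[N:4](C)[N:7](C)[C:3](Cl)=[CH:5]1` holds a five-membered ring. Two bonds form on the way to it, N7-C3 and N1-C5, which pairs the chlorine-bearing carbon with the methylated end of the nitrogen chain and the hydrogen-bearing carbon with the end that carries the ester side chain. N7-N4 drops to a single bond, C3-C5 is drawn as a double bond in the product, and the formal charges on N1 and N4 are absent there. The substituents stay where they are: the ester side chain on N1, the methyl groups on N4 and N7, the chlorine on C3 and the hydrogen on C5.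

For the path that follows, unless something else is named, an energy here is an electronic energy at B3LYP-D3(BJ)/def2-SVP in the gas phase, and a barrier is counted from the complex of the two partners. The bond orders are of Wiberg's kind, in the IAO basis. The path runs in one stage.

The atoms to watch are N7 and C3, and N1 and C5. In the calculation, at 3% of the stretch of the path in which the bonds change the electronic energy at B3LYP-D3(BJ)/def2-SVP in the gas phase is 9.3 kcal/mol above the complex of the two partners, with N7-C3 at 2.60 Å (bond order 0.07), N1-C5 at 2.52 Å (0.08).

Where along this stretch does the transition state lie? The transition state lies at 40% of the stretch of the path in which the bonds change.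

How high is that saddle point? The calculation gives a barrier of 15.6 kcal/mol in electronic energy above the complex of the two partners at B3LYP-D3(BJ)/def2-SVP in the gas phase, alongside a barrier of 18.5 kcal/mol in electronic energy above the complex of the two partners at ωB97M-V/def2-TZVP//B3LYP-D3(BJ)/def2-SVP in the gas phase.

How far have the bond changes come at the transition state? Judged by how far the bond changes have come at the transition state, 29% on average (under 40% early, over 60% late), the transition state is early; the per cent of the stretch says where it lies on the way, which is another measure.

The same atoms, N7 with C3 and N1 with C5, are the ones to read on the product side of the transition state. At 76% of the stretch of the path in which the bonds change the electronic energy at B3LYP-D3(BJ)/def2-SVP in the gas phase is 3.6 kcal/mol below the complex of the two partners, with N7-C3 at 1.74 Å (bond order 0.79), N1-C5 at 1.82 Å (0.77). The point at 76% of that stretch is not the path's end: its energy stands 46.0 kcal/mol above the minimum at the product end of the path. The step has a reaction energy in electronic energy between the minima at the two ends of the path at B3LYP-D3(BJ)/def2-SVP in the gas phase that comes to -49.6 kcal/mol.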